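Which bonds change when the two partners in `C=C[C:5]#[N+:2][O-:8].C[C:1](F)=[CH2:6]>>C=C[C:5]1=[N:2][O:8][CH2:6][C@:1]1(C)F` react, and how high is the barrier of that step?

On the left, C5 carries a vinyl group and stands in a triple bond to N2, which bears a formal positive charge. N2 is singly bonded to O8, which bears a formal negative charge. So `C=C[C:5]#[N+:2][O-:8]` offers a chain of three heavy atoms, C5, N2 and O8, with a carbon at one end and an oxygen at the other. The double bond of the vinyl group is drawn the same on both sides of the arrow, and its two carbons stay outside the reacting atoms.

In the other partner, `[CH2:6]=[C:1](C)F`, C1 and C6 are joined by a double bond. C1 bears a methyl group and a fluorine, while C6 carries two hydrogens and is the methylene end. The two ends of this double bond are distinct, and the product as drawn tells which end meets which atom: C5 is bonded to C1, the carbon with the methyl group and the fluorine, and O8 is bonded to C6, the methylene carbon.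

Reading round the product `C=C[C:5]1=[N:2][O:8][CH2:6][C@:1]1(C)F` gives C5, N2, O8, C6, C1 and back to C5, a ring of five atoms. C5 keeps its vinyl group and now stands in a double bond to N2, and the formal charges on N2 and O8 are gone. C1 has become a stereocentre with four different groups on it: C5, C6, the methyl group and the fluorine. Two bonds form, C5-C1 and O8-C6, and both belong to the same step. At the saddle point the reacting atoms form a ring of five atoms.

Each number in a solvent rests on single points at the gas-phase geometries, in electronic energy at B3LYP-D3(BJ)/def2-SVP, and is set against the gas phase; the barrier is counted from the complex of the two partners; up to 0.5 kcal/mol counts as about the same. The calculation gives the step a barrier of 21.5 kcal/mol in the gas phase. In the conductor-like model acetonitrile raises the barrier by 0.4 kcal/mol and toluene raises it by 0.1 kcal/mol: both count as about the same as in the gas phase. In SMD acetonitrile raises the barrier by 0.1 kcal/mol and toluene raises it by 0.5 kcal/mol: both count as about the same as in the gas phase. For each solvent the two continuum models, the conductor-like one and SMD, give barriers within 0.5 kcal/mol of each other. Charges are IAO charges. The labelled atoms are C5, N2 and O8 of the one partner and C1 and C6 of the other; at them C5-C1 and O8-C6 form, C5-N2 drops to a double bond and C1-C6 drops to a single bond. The labelled atoms bear 0.26 e less charge, whatever its sign, at the transition state than at the reactant end of the path. In every 100 steps computed alike whose labelled atoms bear over 0.10 e less charge, signs aside, at the transition state, acetonitrile in the conductor-like model lowers the barrier in 31, raises it in 32 and leaves it about the same in 37: this step belongs to the 37 with about the same barrier; in SMD acetonitrile leaves this step's barrier about the same.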